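The forecaster saw the two structures, the bonds that change, the level, the medium and what was asked. It saw no number of the calculation: no energy, no distance, no bond order. The step as drawn is `CC[C:6](=O)[N:3](C)/[CH:2]=[N:8]/c1ccccc1F>>CC[C:6](=O)[N:8](c1ccccc1F)/[CH:2]=[N:3]/C`. The step drawn here, read from left to right, is a 1,3-shift of an acyl group between the two nitrogens of an amidine.

What do the drawn structures demand? The carbonyl carbon C6 begins on N3, the nitrogen with the methyl group, and finishes on N8, the nitrogen with the fluorophenyl ring. So C6-N8 forms and C6-N3 breaks. C2 links the two nitrogens on both sides of the arrow. In the drawing, C2-N8 drops to a single bond and N3-C2 rises to a double bond. The methyl group stays on its nitrogen, and the fluorophenyl ring stays on its own.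

How would such a shift run, and what would it cost? The forecaster pictured a cyclic arrangement with C6 bound to both nitrogens at once and C2 keeping them together. It reasoned that this arrangement would be costly and that the acyl group would lose its conjugation with N3. It also argued that N8 would already be in position and that the amidine would give a strong internal push. From these the forecaster inferred a figure for the barrier.

Where on the path would the saddle point sit? The forecaster expected the fluorophenyl ring to make N8 less nucleophilic than N3. It reasoned that the product should be a little less stable than the reactant. It concluded that the transition state would be central. It expected two partial bonds to C6 of similar length, with C6-N8 marginally the longer of the two.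

How high is the step? The level is ωB97M-V/def2-TZVP//B3LYP-D3(BJ)/def2-SVP in the gas phase, the energies are given in electronic energy and a barrier is counted from the minimum at the reactant end of the path, unless something else is named. The climb comes out as a 35.5 kcal/mol barrier in electronic energy above the minimum at the reactant end of the path at ωB97M-V/def2-TZVP//B3LYP-D3(BJ)/def2-SVP in the gas phase. The blind forecast of 31.0 kcal/mol for the barrier in electronic energy above the minimum at the reactant end of the path at ωB97M-V/def2-TZVP//B3LYP-D3(BJ)/def2-SVP in the gas phase came out 4.5 kcal/mol too low.

What happens to the bond that C6 gives up? The optimised structures show a C6-N3 distance of 1.41 Å at the reactant end of the path and a C6-N3 distance of 1.78 Å at the transition state. The forecast of 1.85 Å for C6-N3 came out 0.07 Å too long, which counts as a hit.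

And the new bond on the other nitrogen? The calculation has a C6-N8 distance of 1.42 Å at the product end of the path and a C6-N8 distance of 1.75 Å at the transition state. The forecast of 1.90 Å for C6-N8 came out 0.15 Å too long, which counts as a hit.

How far has each bond come at the saddle point? Charges are IAO charges and bond orders are Wiberg bond orders in the IAO basis, at B3LYP-D3(BJ)/def2-SVP. The two bonds to C6 show a bond order of 0.56 for C6-N8 at the transition state and a bond order of 0.53 for C6-N3. Inside the amidine unit stand a bond order of 1.52 for N3-C2 and a bond order of 1.36 for C2-N8. C6-N8 stands at 52% of its change in bond order, and C6-N3 stands at 52% of its change in bond order. C6-N8 and C6-N3 are about equally far along at the transition state. The blind forecast that the transition state would be central holds: the transition state is central.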